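In `C1CCC([CH2:1][Cl:7])C1` the carbon C1 is a methylene group that carries the chlorine Cl7 and is bonded to a carbon of a five-membered ring, a ring carbon that bears one hydrogen. In `c1cc[n:4]cc1` the nitrogen N4 sits in a six-membered ring between two ring carbons that each bear one hydrogen, and it carries no substituent. The step as drawn is `c1cc[n:4]cc1.C1CCC([CH2:1][Cl:7])C1>>c1cc[n+:4]([CH2:1]C2CCCC2)cc1.[Cl-:7]`. N4-C1 forms and C1-Cl7 breaks, so the nitrogen ends up with a formal positive charge and the chlorine leaves as chloride. Both reactants carry no formal charge as drawn, and the two products carry one positive and one negative charge.

As drawn, from left to right, this step is a Menshutkin-type alkylation of an azine at nitrogen by an alkyl halide.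

From the structures one would expect a substitution at a saturated carbon to pass through a single transition state with no intermediate. The forecaster reasoned that the ring carbon next to C1 would raise the barrier somewhat without blocking attack from the back side. The forecaster judged the nitrogen a moderate nucleophile and chloride a fair leaving group. The forecaster inferred the height of the barrier from these features. The forecaster reasoned that neutral partners would have to separate charge on the way to an ion pair, so C1-Cl7 should change before N4-C1. It judged that the transition state would be central.

The level is B3LYP-D3(BJ)/ma-def2-SVP (with p functions on hydrogen) in a conductor-like polarizable continuum model of acetonitrile and the energies are given in electronic energy, unless something else is named; a barrier is counted from the complex of the two partners; the geometries were optimised in that medium too. The charges are IAO charges and the bond orders are of Wiberg's kind, in the IAO basis.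

The bonds to watch along the path are N4-C1 and C1-Cl7. At 24% of the stretch of the path in which the bonds change the electronic energy at B3LYP-D3(BJ)/ma-def2-SVP (with p functions on hydrogen) in a conductor-like polarizable continuum model of acetonitrile is 15.0 kcal/mol above the complex of the two partners, with N4-C1 at 2.42 Å (bond order 0.12), C1-Cl7 at 2.18 Å (0.67).

Where does the transition state lie? The transition state comes at 42% of the stretch of the path in which the bonds change. The blind forecast that the transition state would be central holds: the two forming and breaking bonds have made 42% of their change in bond order at the transition state, on average: by that measure (under 40% early, over 60% late) it is central; where it lies on the way, in per cent of the stretch, is another measure.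

How high is the barrier? The calculation puts the climb at a 24.4 kcal/mol barrier in electronic energy above the complex of the two partners at ωB97M-V/def2-TZVP//B3LYP-D3(BJ)/ma-def2-SVP (with p functions on hydrogen) in a conductor-like polarizable continuum model of acetonitrile. The path's own figure is a 17.8 kcal/mol barrier in electronic energy above the complex of the two partners at B3LYP-D3(BJ)/ma-def2-SVP (with p functions on hydrogen) in a conductor-like polarizable continuum model of acetonitrile. The blind forecast of 23.0 kcal/mol for the barrier in electronic energy above the complex of the two partners at B3LYP-D3(BJ)/ma-def2-SVP (with p functions on hydrogen) in a conductor-like polarizable continuum model of acetonitrile lies 5.2 kcal/mol over the calculated value.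

Do N4-C1 and C1-Cl7 change together or one after the other? N4-C1 is half changed at 58% of the stretch of the path in which the bonds change. C1-Cl7 is half changed at 40% of that stretch. The blind forecast that C1-Cl7 would change before N4-C1 along the path has the numbers leaning its way: they put C1-Cl7 ahead, though not by enough on every measure for a firm call.

Now the shape of the path. The forecast that the path would run in one stage holds: along the path the bonds change in one stage.

Beyond the saddle point the atoms to look at are again N4, C1 and Cl7. At 100% of the stretch of the path in which the bonds change the electronic energy at B3LYP-D3(BJ)/ma-def2-SVP (with p functions on hydrogen) in a conductor-like polarizable continuum model of acetonitrile is 4.4 kcal/mol below the complex of the two partners, with N4-C1 at 1.63 Å (bond order 0.86), C1-Cl7 at 2.96 Å (0.03).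

The point at 100% of that stretch is not the path's end: its energy stands 19.0 kcal/mol above the minimum at the product end of the path. The calculation gives a -23.4 kcal/mol reaction energy in electronic energy between the minima at the two ends of the path at B3LYP-D3(BJ)/ma-def2-SVP (with p functions on hydrogen) in a conductor-like polarizable continuum model of acetonitrile. With the geometries unchanged, a better level, ωB97M-V/def2-TZVP, gives this step a reaction energy of -16.2 kcal/mol.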